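Question: how high is the barrier of the step below, and how does that number depend on the starting point of the count and on the level of theory?

In `COC/[C:7](=[CH:6]/[N-:1][N+:8]#[C:4]C)[CH3:2]>>COC[C:7](/[CH:6]=[N:1]\[N:8]=[CH:4]\C)=[CH2:2]`, the atoms that exchange the hydrogen are C2 and C4. C2 is the carbon of a methyl group on C7, and C7 also bears a methoxymethyl group. C7 is double-bonded to C6, which carries one hydrogen and is bonded to N1. N1 bears a formal negative charge and is bonded to N8, which bears a formal positive charge. N8 is triple-bonded to C4, and C4 carries a methyl group of its own. As drawn, one bond forms and one breaks: H2-C4 forms and H2-C2 breaks. Along the chain between them, C2-C7 rises to a double bond, C7-C6 drops to a single bond and C6-N1 rises to a double bond. N8-C4 is drawn triple on the left and double on the right.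

The step drawn here, read from left to right, is a [1,6] shift of hydrogen from a methyl group, cis to the dipole on the far carbon of the vinyl group, to the nitrile carbon of an N-vinyl nitrile imine, giving an azine.

This shift is one of two rival steps of this nitrile imine, and this calculation does not show it to beat the other, ring closure to a 4H-pyrazole.

Three questions are open. How high does the saddle point lie? From which minimum is the count made? What do other levels make of the same structures?

Unless something else is named, barriers are counted from the reactant at its lowest located minimum and given in electronic energy, in the gas phase, at ωB97M-V/def2-TZVP//B3LYP-D3(BJ)/def2-SVP.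

On this convention the step has a barrier that comes to 25.1 kcal/mol above the reactant at its lowest located minimum, in electronic energy at ωB97M-V/def2-TZVP//B3LYP-D3(BJ)/def2-SVP in the gas phase.

The path itself begins at a minimum on the reactant side, and this offers a second starting point. From there, the same saddle point carries a barrier that comes to 22.8 kcal/mol above the minimum at the reactant end of the path, in electronic energy at ωB97M-V/def2-TZVP//B3LYP-D3(BJ)/def2-SVP in the gas phase.

What of the level of theory? Level after level on the same structures (the saddle point and the minima on both sides, from B3LYP-D3(BJ)/def2-SVP), the barrier in electronic energy above the reactant at its lowest located minimum in the gas phase reads 23.8 kcal/mol at B3LYP-D3(BJ)/def2-SVP, 22.7 kcal/mol at B3LYP-D3(BJ)/6-31G(d), 25.3 kcal/mol at M06-2X/6-31G(d), 22.8 kcal/mol at PBE0-D3(BJ)/def2-SVP and 25.1 kcal/mol at ωB97M-V/def2-TZVP.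

Now each shift against the level of the geometries. For the first of these, going from B3LYP-D3(BJ)/def2-SVP to B3LYP-D3(BJ)/6-31G(d)//B3LYP-D3(BJ)/def2-SVP, in electronic energy in the gas phase, lowers the barrier, counted from the reactant at its lowest located minimum, by 1.1 kcal/mol. For the next, going from B3LYP-D3(BJ)/def2-SVP to M06-2X/6-31G(d)//B3LYP-D3(BJ)/def2-SVP, in electronic energy in the gas phase, raises the barrier, counted from the reactant at its lowest located minimum, by 1.5 kcal/mol. For the third, going from B3LYP-D3(BJ)/def2-SVP to PBE0-D3(BJ)/def2-SVP//B3LYP-D3(BJ)/def2-SVP, in electronic energy in the gas phase, moves the barrier, counted from the reactant at its lowest located minimum, by 1.0 kcal/mol: the two values count as about the same.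

The step leads to the azine. It has a reaction energy that comes to -25.4 kcal/mol between the minima at the two ends of the path, in electronic energy at ωB97M-V/def2-TZVP//B3LYP-D3(BJ)/def2-SVP in the gas phase. It also has a reaction energy that comes to -19.8 kcal/mol between the minima at the two ends of the path, in electronic energy at B3LYP-D3(BJ)/def2-SVP in the gas phase.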